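The bonds to be made and broken are read from the labels of the reaction `C=C[C:9]#[N+:4][O-:7].C/[N:2]=[CH:6]/CC(F)(F)F>>C=C[C:9]1=[N:4][O:7][C@@H:6](CC(F)(F)F)[N:2]1C`. As drawn, from left to right, this step is a 1,3-dipolar cycloaddition of a nitrile oxide to an imine. The left side holds two separate molecules. One, `C=C[C:9]#[N+:4][O-:7]`, is the nitrile oxide: C9 is triple-bonded to N4, N4 carries the formal positive charge, O7 carries the formal negative charge, and a vinyl group stands on C9. The other, `C/[N:2]=[CH:6]/CC(F)(F)F`, is the imine: N2 is double-bonded to C6, N2 bears a methyl group, and C6 bears one hydrogen and a methylene carbon that carries a trifluoromethyl group. Two bonds form: C9-N2 joins the carbon end of the nitrile oxide to the imine nitrogen, and O7-C6 joins its oxygen to the imine carbon. The drawing shows no bond that breaks outright. C9-N4, triple on the left, is drawn double on the right, and N2-C6 drops to a single bond. The right side holds one molecule, `C=C[C:9]1=[N:4][O:7][C@@H:6](CC(F)(F)F)[N:2]1C`, with a five-membered ring of C9, N4, O7, C6 and N2 and no formal charges. In it, C6 is a stereocentre, drawn with one configuration, and N2 is bonded to three carbons. Reaction energies are differences between the separate, relaxed molecules of the two sides; the comparison is of electronic energies in the gas phase; only the level of the energy changes: the geometries are those of B3LYP-D3(BJ)/def2-SVP. This step's reaction energy reads -32.3 kcal/mol at B3LYP/def2-SVP and -40.0 kcal/mol at B3LYP-D3(BJ)/def2-SVP: a shift of -7.7 kcal/mol. Within the class, over 74 counted steps, shifts run from -8.3 kcal/mol to -5.7 kcal/mol in eight cases of ten, with a median of -7.3 kcal/mol; this step is among those counted and lies inside that span. On a further step of the class, its reaction energy at B3LYP/def2-SVP less 7.3 kcal/mol stands for the one at B3LYP-D3(BJ)/def2-SVP, allowing 1.6 kcal/mol, as far as that span reaches from the median; what the margin covers is the shift's spread among the counted steps, not the error of either level. Applied to this step, the rule turns -32.3 kcal/mol into -39.6 kcal/mol (less 7.3 kcal/mol); at B3LYP-D3(BJ)/def2-SVP the calculation gives -40.0 kcal/mol, a gap of 0.4 kcal/mol, inside the margin.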